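I start with what the forecaster could see. It saw the structures and the list of bonds that change. It saw no number from any calculation. I take the same seat and write the step down: `c1(c(nc(Nc2ccc(S(=O)(N)=O)cc2)nc1)O[C@H](C)CC)[CH:1]=[O:8].[CH:2]1COCC[C:11]=1[N:5]1[C@H]([C:10]([OH:4])=O)CCC1>>c1(ccc(Nc2nc(c([C@@H:1]([OH:8])[C@H:2]3COCC/[C:11]3=[N+:5]3/[C@H]([C:10]([O-:4])=O)CCC3)cn2)O[C@H](C)CC)cc1)S(=O)(N)=O`

The drawing shows an addition of a proline enamine to an aldehyde.

I read the labels. C1 is the aldehyde carbon on the pyrimidine ring, and O8 is its oxygen. C2 is the alkene carbon that bears a hydrogen. C11 is the other alkene carbon, bonded to N5, the proline nitrogen. O4 and H4 make up the hydroxyl group of the acid, on the carboxyl carbon C10. Two bonds form, C1-C2 and O8-H4. One bond breaks, H4-O4. As drawn, C1-O8 becomes a single bond, C11-C2 turns into a single bond, and N5-C11 becomes a double bond. The product carries a positive charge on N5 and a negative charge on O4. I commit to that reading.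

Now the forecaster's reasoning, as I retell it. The forecaster reasoned that C2 would attack C1 while the acid delivered H4 to O8. The forecaster pictured acid, enamine and aldehyde in one compact cyclic arrangement. The forecaster argued that in the gas phase the acid would have to neutralise the developing alkoxide within the transition state. The forecaster judged C1 fairly electrophilic. It thought the enamine a good nucleophile. The forecaster reasoned that acid catalysis within the molecule would offset much of the cost of charge separation. It guessed a barrier on those grounds. It expected the transition state to be moderately early to middle in carbon-carbon bond formation. It guessed a C1-C2 length from that. It reasoned that an alkoxide-like oxygen would be far more basic than a carboxylate, so the proton should be well advanced. It expected H4 to lean towards O8 and the O8-H4 distance to be short.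

I turn to the calculation. The source of both geometries and energies is a neural network potential, OrbMol v2. Gas-phase electronic energy is meant, counted from the complex of the two partners.

How high is the step? The computation finds a 22.3 kcal/mol barrier. The blind forecast of 11.0 kcal/mol for the barrier lies 11.3 kcal/mol under the calculated value. The start is one located arrangement of the partners, in one conformer, which need not be the lowest.

Next I want the energy balance of the step. I note a reaction energy of 5.1 kcal/mol, between the path's two minima.

Now the carbon-carbon bond. I set C1-C2 measuring 1.56 Å at the product end of the path beside C1-C2 measuring 1.96 Å at the transition state. The forecast of 2.00 Å for C1-C2 is 0.04 Å longer than the calculated value.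

Next the acid. I set H4-O4 measuring 0.98 Å at the reactant end of the path beside H4-O4 at 1.05 Å in the transition state.

I want the bonds in a second kind of number. The bond orders are Wiberg's, from GFN2-xTB. At the carbon end I read a C1-C2 bond order of 0.43 at the saddle, with a C11-C2 bond order of 1.32. The saddle point also shows an N5-C11 bond order of 1.39 and a C1-O8 bond order of 1.41. The carboxyl group carries an O4-C10 bond order of 1.27. Around the proton I read an H4-O4 bond order of 0.63 and an O8-H4 bond order of 0.19.

One distance remains. I set O8-H4 measuring 0.99 Å at the product end beside O8-H4 measuring 1.41 Å at the saddle. The guess of 1.25 Å for O8-H4 is 0.16 Å shorter than the calculated value. The expectation that H4 would lean towards O8 does not hold: at the saddle the proton is less advanced than forecast and still closer to O4. The potential stands in for ωB97M-V with def2-TZVPD. The energy of the saddle point was lowered by three tenths of a kcal/mol, to match DFT on related steps. Zero-point energy is not part of the electronic energies, while a hydrogen moves in this step.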